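`c1ccc([C:6]#[N+:3][S-:5])cc1.c1csc([C:4]#[CH:1])c1>>c1ccc(-[c:6]2[n:3][s:5][cH:1][c:4]2-c2cccs2)cc1`

`c1ccc([C:6]#[N+:3][S-:5])cc1.C1CC1[C:4]#[CH:1]>>c1ccc(-[c:6]2[n:3][s:5][cH:1][c:4]2C2CC2)cc1`

Read from left to right, both reactions drawn here are of one class: each is a 1,3-dipolar cycloaddition of a nitrile sulfide to an alkyne.

One thing changes between the two drawings: the group on C4, a thienyl ring in the 2-thienyl member and a cyclopropyl ring in the cyclopropyl member. The nitrile sulfide is the same molecule in both: a phenyl ring on C6, C6 triple-bonded to N3, and N3 bonded to S5, with the formal plus on N3 and the formal minus on S5. The other partner is a terminal alkyne, C4 triple-bonded to C1, with the hydrogen on C1. Two bonds form in each member: C6-C4 and S5-C1. No bond breaks. C6-N3 and C4-C1 are drawn as triple bonds in the reactants and as ring bonds in the product. Note for later: the varied group sits directly on C4, an atom that gains a bond. The thienyl ring has five members, one of them a sulfur, and is attached through the carbon next to that sulfur, which is not one of the labelled atoms. The cyclopropyl group is a three-membered carbon ring attached through one of its carbons. Each product is an isothiazole, a five-membered ring running C6, N3, S5, C1, C4 and back to C6. In it, C6 carries the phenyl ring, C4 the varied group and C1 its hydrogen.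

A barrier means, for both members, the height above the separated molecules; each structure is the one optimised at B3LYP-D3(BJ)/def2-SVP, whatever the level of its energy; no lower barrier is named where the two lie within 1.0 kcal/mol; all barriers here are electronic energies in the gas phase. The 2-thienyl member's barrier stands at 19.4 kcal/mol and the cyclopropyl member's at 18.0 kcal/mol at B3LYP/def2-SVP: the cyclopropyl member has the lower barrier, by 1.4 kcal/mol. At B3LYP-D3(BJ)/def2-SVP the barrier is 6.4 kcal/mol for the 2-thienyl member and 8.8 kcal/mol for the cyclopropyl member, a gap of 2.4 kcal/mol with the 2-thienyl member as the lower. The 2-thienyl member's barrier moves by -13.0 kcal/mol from B3LYP/def2-SVP to B3LYP-D3(BJ)/def2-SVP, the cyclopropyl member's by -9.2 kcal/mol; taken as the cyclopropyl member's barrier less the 2-thienyl member's, the gap is -1.4 kcal/mol at B3LYP/def2-SVP and +2.4 kcal/mol at B3LYP-D3(BJ)/def2-SVP, a move of 3.8 kcal/mol. Taking the counted pairs of the class together, 343 pairs of 273 reactions, the median size of a barrier's move is 7.8 kcal/mol, that of a gap's move 0.3 kcal/mol; 0.9 kcal/mol or less is the move of eight gaps in ten; among the 128 pairs with a called gap at B3LYP/def2-SVP the order is the same at B3LYP-D3(BJ)/def2-SVP for 87, the other way round for 10 and too close to call for 31; this pair is among those counted. If a further pair of this class is in question, the estimate of the gap at B3LYP-D3(BJ)/def2-SVP is the gap at B3LYP/def2-SVP, to within 0.9 kcal/mol in eight cases of ten; a single barrier is another matter: its median move, 7.8 kcal/mol, is at least twice the gap's, 0.3 kcal/mol; how true either level is lies outside these numbers. This pair's gap moves by 3.8 kcal/mol, beyond the allowance of 0.9 kcal/mol; the cyclopropyl member has the lower barrier at B3LYP/def2-SVP and the 2-thienyl member at B3LYP-D3(BJ)/def2-SVP: the order turns.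

How often such an estimate holds was counted on some computed cases of the class; for further cases it may hold less often.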